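`CCC(=O)c1ccc([C:6]#[N+:7][S-:9])cc1.Cl[C:1]#[CH:2]>>CCC(=O)c1ccc(-[c:6]2[n:7][s:9][c:1](Cl)[cH:2]2)cc1`

`COCc1ccc([C:6]#[N+:7][S-:9])cc1.Cl[C:1]#[CH:2]>>COCc1ccc(-[c:6]2[n:7][s:9][c:1](Cl)[cH:2]2)cc1`

One class holds both reactions shown: taken from left to right as drawn, either one is a 1,3-dipolar cycloaddition of a nitrile sulfide to an alkyne.

Single change between the two: the para substituent on the benzene ring, a propanoyl group in the propanoyl member, attached through its carbonyl carbon, and a methoxymethyl group in the methoxymethyl member, attached through its methylene carbon. Left-hand side of each: an aryl nitrile sulfide, the chain C6, N7, S9 with C6 on the benzene ring, plus chloroethyne, whose C1 bears the chlorine and whose C2 bears the hydrogen. Right-hand side of each: one molecule, an isothiazole, a five-membered ring of C6, N7, S9, C1 and C2, with the aryl group on C6, chlorine on C1 and hydrogen on C2.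

For both members the right-hand side has two bonds that the left-hand side lacks: C6-C2 forms and S9-C1 forms, and these close the ring. No bond is broken outright. C6-N7 and C2-C1 are drawn triple on the left-hand side and double in a Kekulé drawing of the ring. The formal plus charge on N7 and the formal minus charge on S9 are gone on the right-hand side.

Position of the changed group: on neither side is it on a reacting atom or next to one. C6 is bonded to one carbon of the benzene ring, and the group stands on the ring carbon para to that one, on the left-hand side and the right-hand side alike.

Structures are not part of the comparison: reactants and products are the gas-phase ones in both media; neither the kind of energy nor the level changes: each number is an electronic reaction energy at B3LYP-D3(BJ)/def2-SVP; either member's reaction energy is a difference between the separate, relaxed molecules of the two sides: right-hand side less left-hand side; reaction energies are ranked with their signs, the more negative being the lower, and not ranked at 1.0 kcal/mol or less apart.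

The reaction energies in the gas phase are -84.6 kcal/mol (the propanoyl member) and -83.9 kcal/mol (the methoxymethyl member), 0.7 kcal/mol from each other: no lower member is named.

The propanoyl member has a reaction energy of -81.6 kcal/mol in a conductor-like polarizable continuum model of acetonitrile, the methoxymethyl member one of -80.4 kcal/mol: a difference of 1.2 kcal/mol, and the propanoyl member lies lower.

The methoxymethyl member's reaction energy less the propanoyl member's equals the energy of an exchange on paper, in which the methoxymethyl member's reaction runs forwards and the propanoyl member's backwards.

On going from the gas phase to the conductor-like model of acetonitrile the reaction energy of the propanoyl member shifts by +3.0 kcal/mol, the one of the methoxymethyl member by +3.5 kcal/mol; the difference reads +0.7 kcal/mol in the gas phase and +1.2 kcal/mol in the conductor-like model of acetonitrile and so changes by 0.5 kcal/mol.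

The count for this class covers 363 pairs built from 281 reactions: the median shift of a reaction energy is 3.5 kcal/mol in size, the median change of a difference 0.4 kcal/mol; eight in ten differences change by 1.0 kcal/mol or less; 186 pairs can be ranked in the gas phase, and in the conductor-like model of acetonitrile the ranking is unchanged in 168, reversed in 6 and lost, as too close, in 12; this pair was itself counted.

If a further pair from the class is to be judged, estimate the difference in the conductor-like model of acetonitrile by the one in the gas phase; eight times out of ten the two lie within 1.0 kcal/mol; the lower member stays the lower in 168 of 186 pairs that can be ranked; for a single reaction energy the median shift is 3.5 kcal/mol, two times the difference's 0.4 kcal/mol or more; what is measured is the change of medium, not the error of the continuum model.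

This pair: a change of 0.5 kcal/mol in the difference, within the 1.0 kcal/mol that covers eight pairs in ten; and a ranking is possible in the conductor-like model of acetonitrile (the propanoyl member lower) but not in the gas phase.

How often such an estimate holds was counted on some computed cases of the class; for further cases it may hold less often.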